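The bonds that have to be made and broken are read from the labelled reaction `COC(OC)/[N:9]=[C:3](\C)[O:1][c:4]1ccccc1>>COC(OC)[N:9]([C:3](C)=[O:1])[c:4]1ccccc1`. C4-N9 forms and C4-O1 breaks in the same step. As drawn, from left to right, this step is a Chapman rearrangement.

The reactant is an imidate. C3 carries a methyl group and is joined to O1 by a single bond and to N9 by a double bond. O1 bears a phenyl group, attached through the ring carbon C4. N9 bears a dimethoxymethyl group, whose central carbon holds two methoxy groups and one hydrogen, so N9 has two neighbours in the reactant: C3 and that carbon. The product is an amide. C3 still carries its methyl group, O1 is a carbonyl oxygen bound to C3 alone, and N9 has three neighbours: C3, C4 and the central carbon of the dimethoxymethyl group. The phenyl group is thus the group that changes its place, moving from oxygen to nitrogen, and C4 is the atom through which it does so. O1-C3 rises to a double bond, and C3-N9 drops to a single bond. Counted by neighbours, O1 goes from two to one, N9 goes from two to three, and C3 keeps three. The four bonds named run among the four atoms O1, C3, C4 and N9. The methyl group on C3 and the dimethoxymethyl group on N9 stay attached as drawn, and none of their bonds appears among those that change. The phenyl ring bears no substituent as drawn: the ring positions next to C4 carry hydrogen, as do the remaining ones. The ring stays intact on both sides of the reaction, and the step alters only the atom to which it is attached. Both molecules are neutral and hold the same atoms, so the step is an isomerisation of one molecule, with no partner. The calculation follows a path from the saddle point down to both ends, the imidate on one side and the amide on the other.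

How far a bond has come means the share that it has made of its change in Wiberg bond order between the path's two ends; energies are electronic, at B3LYP-D3(BJ)/def2-SVP, in the gas phase, counted from the minimum at the reactant end of the path. This step's barrier is 40.9 kcal/mol and its reaction energy -19.2 kcal/mol. The saddle point in numbers: C4-N9 1.85 Å (bond order 0.50) and C4-O1 1.73 Å (bond order 0.55). The 111 steps of its class, computed alike, have a median of 46% for how far the two forming and breaking bonds have come at the saddle point, and eight of ten lie between 45% and 47%; here it is 47% on the mean: this step lies at the upper edge of that span, within a point of its end. These steps split at their median reaction energy, -18.7 kcal/mol: the more downhill half has its saddle points at a median of 46%, the other half at 46%: within a point of each other: in this class the two halves do not part; this step is of the more downhill half. Beside two other classes computed alike, from the most downhill on, each with its median reaction energy and the median of how far the bonds have come at its saddle points: 168 steps of the kind a 1,3-dipolar cycloaddition of a nitrile ylide to an alkene: -61.8 kcal/mol, 23%; this step's own class, 111 steps: -18.7 kcal/mol, 46%; 70 steps of the kind a 1,5-electrocyclisation of a vinyldiazo compound to a 3H-pyrazole: -2.4 kcal/mol, 41%. In this step's class the bonds have come within one point of the class's median in eight of ten or more of the steps: so much to allow for on a next step of the class. At the more reliable ωB97M-V/def2-TZVP the median reaction energy for the 1,3-dipolar cycloaddition of a nitrile ylide to an alkene would be about -70 kcal/mol in place of -61.8 kcal/mol. At ωB97M-V/def2-TZVP the median reaction energy for the 1,5-electrocyclisation of a vinyldiazo compound to a 3H-pyrazole would be about -9 kcal/mol in place of -2.4 kcal/mol.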